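Two bonds have to be made in this step, and the drawing names them: `C/[CH:1]=[CH:7]/CCC/[CH:4]=[C:5](\Cl)[CH:3]=[CH2:8]>>C[C@@H:1]1[CH2:8][CH:3]=[C:5](Cl)[C@@H:4]2CCC[C@H:7]21`. The new bonds are C8-C1 and C4-C7. Among the bonds already there, C1-C7 drops to a single bond. C8-C3 drops to a single bond. C5-C4 drops to a single bond. C3-C5 rises to a double bond. The step drawn here, read from left to right, is an intramolecular Diels-Alder reaction.

In the reactant, C8 is a methylene end, joined by a double bond to C3. C3 is joined by a single bond to C5, and C5 is joined by a double bond to C4: that is the diene. C5 carries the chlorine atom. C1 and C7 share the other double bond, and C1 carries a methyl group. A chain of three methylene groups runs from C4 to C7, so both reacting parts belong to one molecule. In the product, C8 is a methylene group bonded to C3 and C1, C1 keeps its methyl group, and the chlorine atom stays on C5. The product as drawn holds a six-membered ring fused to a five-membered ring.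

The open matters concern the path between these two drawings. The setting, unless another is named: electronic energy, B3LYP-D3(BJ)/def2-SVP, the gas phase, with a barrier measured from the minimum at the reactant end of the path. The bond orders are of Wiberg's kind, in the IAO basis. C8-C1 and C4-C7 are the bonds to watch, and in the calculation the point at 3% of the stretch of the path in which the bonds change has an electronic energy at B3LYP-D3(BJ)/def2-SVP in the gas phase of 13.6 kcal/mol above the minimum at the reactant end of the path, with 2.75 Å for C8-C1 (bond order 0.06), 2.58 Å for C4-C7 (0.07).

Where does the transition state lie? The transition state lies at 44% of the stretch of the path in which the bonds change. At the saddle point the ring fusion at C4-C7 is trans.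

How high does that point stand? The climb there is a barrier that comes to 23.5 kcal/mol in electronic energy above the minimum at the reactant end of the path at B3LYP-D3(BJ)/def2-SVP in the gas phase. Right beside it stands a barrier that comes to 27.9 kcal/mol in electronic energy above the minimum at the reactant end of the path at ωB97M-V/def2-TZVP//B3LYP-D3(BJ)/def2-SVP in the gas phase.

How far have the two forming bonds come at that point? The two forming bonds have made 36% of their change in bond order at the transition state, on average: by that measure (under 40% early, over 60% late) it is early; where it lies on the way, in per cent of the stretch, is another measure.

Do C8-C1 and C4-C7 change together or one after the other? Along the path C4-C7 and C8-C1 change together. Along the path the bonds change in one stage.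

Back to C8-C1 and C4-C7, where the point at 97% of the stretch of the path in which the bonds change has an electronic energy at B3LYP-D3(BJ)/def2-SVP in the gas phase of 16.5 kcal/mol below the minimum at the reactant end of the path, with 1.70 Å for C8-C1 (bond order 0.93), 1.66 Å for C4-C7 (0.91).

The point at 97% of that stretch is not the path's end: its energy stands 17.6 kcal/mol above the minimum at the product end of the path. The calculation finds a -34.1 kcal/mol reaction energy in electronic energy between the minima at the two ends of the path at B3LYP-D3(BJ)/def2-SVP in the gas phase.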